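`COC[CH2:4][OH:5].Clc1cccc([N:7]=[CH2:3])c1`

The single change between the two reactions lies on N7: `C=Nc1cccc(Cl)c1` carries a 3-chlorophenyl group there, and `C=NC1CCC1` carries a cyclobutyl group. Each of them reacts with `COCCO`; for the 3-chlorophenyl member the labelled reaction is `COC[CH2:4][OH:5].Clc1cccc([N:7]=[CH2:3])c1>>COC[CH:4]=[O:5].Clc1cccc([NH:7][CH3:3])c1`. Two hydrogens move in it. H5 passes from O5 to N7, and H4 passes from C4 to C3. Along the way C3-N7 drops to a single bond and C4-O5 rises to a double bond. The varied group sits directly on N7, an atom that gains a bond. C3 is bonded to N7, while O5 and C4 stand in the other molecule.

How high is the barrier with each group, and how far has each bond come at the transition state? To begin with the energy: what follows is electronic energy at ωB97M-V/def2-TZVP on geometries from B3LYP-D3(BJ)/def2-SVP in the gas phase, with each barrier counted from the separated molecules, wherever nothing else is named. For this pair, going from the 3-chlorophenyl member to the cyclobutyl member raises the barrier in electronic energy above the separated molecules at ωB97M-V/def2-TZVP//B3LYP-D3(BJ)/def2-SVP in the gas phase by 1.5 kcal/mol, from 28.8 kcal/mol to 30.3 kcal/mol.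

For the transition states, by bond order is meant the Wiberg bond order in the IAO basis, at B3LYP-D3(BJ)/def2-SVP. The transition state is central in both members. The group stands on N7. The bond to look at from there is H5-N7, and the question is how long it is in each member. H5-N7 at the transition state of the cyclobutyl member, 1.14 Å, is shorter than that bond at the transition state of the 3-chlorophenyl member, 1.18 Å. The other new bond closes on C3: how long is H4-C3? H4-C3 at the transition state of the cyclobutyl member, 1.54 Å, is longer than that bond at the transition state of the 3-chlorophenyl member, 1.50 Å. Which of these two new bonds has come further in each member? At the transition state of the 3-chlorophenyl member, H4-C3 is less advanced than H5-N7, and H5-N7 is further along than H4-C3 at the transition state of the cyclobutyl member. H4 leaves C4 in the same step, and the progress of all four bonds can be compared as well. The two members are about the same in the H4-C4 distance and the mean share of their change in bond order that the four forming and breaking bonds have made, all at the transition state.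

How evenly do the bonds change? The synchronicity at the transition state of the cyclobutyl member, 0.81, is smaller than that at the transition state of the 3-chlorophenyl member, 0.87. And where does the step end? The reaction energy in electronic energy between the separate, relaxed molecules of the two sides at ωB97M-V/def2-TZVP//B3LYP-D3(BJ)/def2-SVP in the gas phase for the 3-chlorophenyl member, -7.6 kcal/mol, is lower than that for the cyclobutyl member, -3.6 kcal/mol.

One bond remains: O5-H5, which breaks as H5 passes to N7. O5-H5 at the transition state of the 3-chlorophenyl member, 1.30 Å, is shorter than that bond at the transition state of the cyclobutyl member, 1.37 Å. How do the two bonds at H5 compare in progress within each member? At the transition state of the 3-chlorophenyl member, O5-H5 and H5-N7 are about equally far along, and O5-H5 and H5-N7 are about equally far along at the transition state of the cyclobutyl member. Does the O5-H5 distance at the transition state go along with the barrier here?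

In this pair the lower barrier in electronic energy above the separated molecules at ωB97M-V/def2-TZVP//B3LYP-D3(BJ)/def2-SVP in the gas phase goes with the shorter O5-H5 distance at the transition state.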